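`C/[C:7](=[C:6](\O)[C:9]#N)[NH:1]C`

Let us put the bonds on the board. N1-C9 forms. C6-C9 breaks, and N1-C7 breaks. C6-C7, drawn double in the reactant, rises to a triple bond in the product.

The reactant is `C/[C:7](=[C:6](\O)[C:9]#N)[NH:1]C`. We read it from the middle outward: C7 and C6 are joined by the double bond. C7 carries a methyl group and the nitrogen N1, which has a methyl group and a hydrogen of its own. C6 carries the hydroxyl group and C9, the carbon of the cyano group. What comes out is two molecules: `C[NH:1][C:9]#N`, where the cyano carbon now hangs on the nitrogen, and `C[C:7]#[C:6]O`, the alkyne that keeps the methyl group at one end and the hydroxyl group at the other.

Now we trace the reacting atoms: N1, C7, C6, C9, and back to N1 through the new bond. That closes a ring of four atoms at the transition state. The nitrogen takes hold of C9 while it gives up C7, and C9 gives up C6.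

What is open? Do the three bonds change in one sweep or in separate stages? Which of them moves when? Where on the path does the transition state lie, and how high is it?

Before we read anything off, two conventions. One is for the bonding: by bond order is meant the Wiberg bond order in the IAO basis, by charge the IAO charge. The other is for the energies: energies are given in electronic energy at B3LYP-D3(BJ)/def2-SVP in the gas phase, unless something else is named, and a barrier is counted from the minimum at the reactant end of the path.

We start with the shape of the path as a whole, and here along the path the bonds change in one stage. Then we walk into it and stop in the middle of the stretch. The thing to look at is the nitrogen, which has two carbon partners within reach, and beside it the bond that holds the cyano group on C6. The computed structure tells us that at 50% of the stretch of the path in which the bonds change the electronic energy at B3LYP-D3(BJ)/def2-SVP in the gas phase is 65.7 kcal/mol above the minimum at the reactant end of the path, with N1-C9 at 1.60 Å (bond order 0.63), C6-C9 at 1.47 Å (0.96), N1-C7 at 1.76 Å (0.81).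

Next we ask about sequence among these bonds. For the new bond and the bond that releases the cyano carbon, along the path N1-C9 changes before C6-C9. For the two breaking bonds, along the path C6-C9 lags behind N1-C7.

Where is the top? In the calculation the transition state lies at 68% of the stretch of the path in which the bonds change. How do the bonds stand there relative to one another? We find that N1-C7 and N1-C9 are about equally far along at the transition state, and at the transition state, C6-C9 is less advanced than N1-C9.

Now the height. For the path itself we have a barrier in electronic energy above the minimum at the reactant end of the path at B3LYP-D3(BJ)/def2-SVP in the gas phase that comes to 82.3 kcal/mol. A single-point energy on the same geometries yields a barrier in electronic energy above the minimum at the reactant end of the path at ωB97M-V/def2-TZVP//B3LYP-D3(BJ)/def2-SVP in the gas phase that comes to 88.6 kcal/mol.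

What is left is the far end of the stretch. There we look at the four-membered ring once more, and ask which of its contacts still hold the two fragments to each other and where the energy stands. The computed path ends its bond changes like this: at 99% of the stretch of the path in which the bonds change the electronic energy at B3LYP-D3(BJ)/def2-SVP in the gas phase is 59.4 kcal/mol above the minimum at the reactant end of the path, with N1-C9 at 1.35 Å (bond order 1.16), C6-C9 at 2.27 Å (0.10), N1-C7 at 2.77 Å (0.01).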